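`C[C@@:9]1(c2ccc(C#N)cc2)[CH2:4][CH:8]=[N:5]1`

C4-C9 is the one bond that has to break in `C[C@@:9]1(c2ccc(C#N)cc2)[CH2:4][CH:8]=[N:5]1>>C/[C:9](c1ccc(C#N)cc1)=[N:5]\[CH:8]=[CH2:4]`, and no bond has to form between atoms that were apart. The remaining changes are shifts among bonds already present. In the drawing, C8-N5 drops to a single bond, N5-C9 rises to a double bond and C4-C8 rises to a double bond.

The reactant is a four-membered ring holding one carbon-nitrogen double bond. C9 carries a methyl group and a benzene ring with a cyano group on it, and both stay on that carbon from one side of the arrow to the other. C4 is a ring methylene, bonded to C8 and C9. C8 bears one hydrogen and is doubly bonded to N5, and N5 is singly bonded to C9. On the right of the arrow the same four atoms stand in an open chain, with C9 joined to N5, N5 to C8 and C8 to C4.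

The step drawn here, read from left to right, is a four-electron ring opening of a 1-azetine.

The path itself comes next. Barriers are counted from the minimum at the reactant end of the path; unless something else is named they are given in electronic energy, in the gas phase, at B3LYP-D3(BJ)/def2-SVP. Bond orders are Wiberg bond orders in the IAO basis and charges are IAO charges. The path runs in one stage.

C4-C9 is the bond that breaks, and the saddle point on its way has to be placed. Where on the path does the transition state lie? The transition state comes at 47% of the stretch of the path in which the bonds change.

The energy needed to reach that point is the next thing to settle. How high is the barrier to the transition state? The calculation gives a barrier in electronic energy above the minimum at the reactant end of the path at B3LYP-D3(BJ)/def2-SVP in the gas phase that comes to 31.1 kcal/mol. Beside it stands a barrier in electronic energy above the minimum at the reactant end of the path at ωB97M-V/def2-TZVP//B3LYP-D3(BJ)/def2-SVP in the gas phase that comes to 36.3 kcal/mol.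

The atoms to watch are C4 and C9, the two ends of the bond that breaks. How far has C4-C9 stretched at the top of the barrier, and what bond order does it keep there? At 47% of the stretch of the path in which the bonds change the electronic energy at B3LYP-D3(BJ)/def2-SVP in the gas phase is 31.1 kcal/mol above the minimum at the reactant end of the path, with C4-C9 at 2.16 Å (bond order 0.52).

C8 and N5 stand in the same ring as that bond, and their bonds change in this step as well. How far has the bond change as a whole come at the transition state? Judged by how far the bond change has come at the transition state, 49% (under 40% early, over 60% late), the transition state is central; the per cent of the stretch says where it lies on the way, which is another measure.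

C4 and C9 remain the atoms to watch on the far side of the barrier. What has become of C4-C9 past the top? At 74% of the stretch of the path in which the bonds change the electronic energy at B3LYP-D3(BJ)/def2-SVP in the gas phase is 23.1 kcal/mol above the minimum at the reactant end of the path, with C4-C9 at 2.38 Å (bond order 0.21). At 74% of that stretch the path is not yet at its end: the energy there lies 34.0 kcal/mol above the minimum at the product end of the path. The calculation finds a reaction energy of -10.9 kcal/mol in electronic energy between the minima at the two ends of the path at B3LYP-D3(BJ)/def2-SVP in the gas phase.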